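Look at what the two paths have in common. Both start from the same pair of molecules, the azide `CS(=O)(=O)[N:9]=[N+:2]=[N-:4]` and the alkyne `COC[C:7]#[C:6]C`, and you need those labels in view from here on. On the azide, a methanesulfonyl group is bonded to N9, N2 stands in the middle of the chain, and N4 is the bare terminal nitrogen. On the alkyne, C7 carries the methoxymethyl group and C6 carries a methyl group. Whichever way the molecules meet, each end of the azide chain takes a bond to one alkyne carbon, and a ring closes. What kind of ring? Either product holds a ring of five atoms, three nitrogens and two carbons. Every atom of the two starting molecules ends up in the product.

Where, then, is the fork? It lies in which nitrogen meets which carbon. Path 1 is drawn as `CS(=O)(=O)[N:9]=[N+:2]=[N-:4].COC[C:7]#[C:6]C>>COC[c:7]1[n:4][n:2][n:9](S(C)(=O)=O)[c:6]1C`. Here N9-C6 forms and N4-C7 forms, and you arrive at `COCc1nnn(S(C)(=O)=O)c1C`, where the sulfonyl-bearing nitrogen is bonded to the carbon with the methyl group. Path 2 is drawn as `CS(=O)(=O)[N:9]=[N+:2]=[N-:4].COC[C:7]#[C:6]C>>COC[c:7]1[n:9](S(C)(=O)=O)[n:2][n:4][c:6]1C`. Now N9-C7 forms and N4-C6 forms, and you arrive at `COCc1c(C)nnn1S(C)(=O)=O`, where the sulfonyl-bearing nitrogen is bonded to the carbon with the methoxymethyl group. The atoms are the same on both sides of the fork, and the difference lies in the pairing.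

That leaves three questions open. How far have the new bonds come at each transition state? How high is the barrier on each path? What sets the two transition states apart?

Begin with the bonds. You follow each forming bond by its bond order, and the bond orders are of Wiberg's kind, in the IAO basis, at B3LYP-D3(BJ)/def2-SVP. Walk along path 1 to its saddle point. What do you find there? N9-C6 stands at 17% of its change in bond order at the transition state of path 1, and N4-C7 stands at 24% of its change in bond order. Now do the same walk on path 2. N9-C7 stands at 21% of its change in bond order at the transition state of path 2, and N4-C6 stands at 24% of its change in bond order.

Now the heights. Energies are given in electronic energy at ωB97M-V/def2-TZVP//B3LYP-D3(BJ)/def2-SVP in the gas phase and a barrier is counted from the separated molecules, unless something else is named. How high does each path go? In the calculation, the barrier in electronic energy above the separated molecules at ωB97M-V/def2-TZVP//B3LYP-D3(BJ)/def2-SVP in the gas phase on path 1, 18.0 kcal/mol, and that on path 2, 18.1 kcal/mol, are about the same. And how wide is the gap between them? The barrier in electronic energy above the separated molecules at ωB97M-V/def2-TZVP//B3LYP-D3(BJ)/def2-SVP in the gas phase of path 2 and that of path 1 lie 0.1 kcal/mol apart, which counts as about the same. Is there a winner to name? Path 1 and path 2 lie too close to name a winner.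

What, then, sets the two transition states apart? Take it one question at a time. Where along the reaction do the saddle points lie? The transition state is early in both paths. How much bond making has happened at each of them? The mean share of their change in bond order that the two forming bonds have made at the transition state of path 1, 21%, and that at the transition state of path 2, 23%, are about the same. Do the two new bonds of a path keep pace with each other? The synchronicity is the measure to read here, and the synchronicity at the transition state of path 1, 0.83, is smaller than that at the transition state of path 2, 0.93. And the pair of bonds on path 2, taken by itself? N4-C6 and N9-C7 are about equally far along at the transition state of path 2.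

What about the products? Each path ends in its own ring, and the reaction energy in electronic energy between the separate, relaxed molecules of the two sides at ωB97M-V/def2-TZVP//B3LYP-D3(BJ)/def2-SVP in the gas phase on path 1, -66.8 kcal/mol, and that on path 2, -67.1 kcal/mol, are about the same. A second pair of barriers stands beside the first for you to compare: the barrier in electronic energy above the separated molecules at B3LYP-D3(BJ)/def2-SVP in the gas phase on path 2, 9.5 kcal/mol, is lower than that on path 1, 11.8 kcal/mol.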